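Start with the groups you can read off the drawing: `C[Si](C)(C)O[C@H:4](C)[C:8](=O)[N:1]=[N+:7]=[N-:2]>>C[Si](C)(C)O[C@H:4](C)[N:1]=[C:8]=O.[N:7]#[N:2]`. As drawn, from left to right, this step is a Curtius rearrangement.

What sits at the reacting atoms? You have one reactant, `C[C@@H:4](O[Si](C)(C)C)[C:8](=O)[N:1]=[N+:7]=[N-:2]`, an acyl azide. C8 is its carbonyl carbon: it carries a doubly bonded oxygen, the azide chain through N1, and C4. C4 is a stereocentre. It bears a hydrogen, a methyl group and an oxygen that leads on to the trimethylsilyl group, and its fourth bond goes to C8. The azide chain runs from N1 through N7 to N2, with a formal plus charge on N7 and a formal minus charge on N2.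

Which bonds change? Compare the labels on the two sides and you find that two bonds break and one forms. C4-C8 breaks. N1-N7 breaks. C4-N1 forms. Two further bonds change their order as drawn: C8-N1 rises to a double bond, and N7-N2 rises to a triple bond. And the groups on C4? The hydrogen, the methyl group and the silylated oxygen keep their bonds to that carbon.

What do you have at the end? One molecule has become two. The larger is `C[C@H:4]([N:1]=[C:8]=O)O[Si](C)(C)C`, an isocyanate: N1 now bears C4 and C8, and C8 is doubly bonded to both N1 and its oxygen. C4 carries the same stereo mark in the labelled drawings, with N1 in the place of C8. The other is dinitrogen, `N#N`, and it carries no formal charges.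

Barriers from the reactant at its lowest located minimum, in electronic energy, in the gas phase, on geometries optimised at B3LYP-D3(BJ)/def2-SVP. 32.9 kcal/mol at B3LYP-D3(BJ)/def2-SVP, 26.7 kcal/mol at ωB97M-V/def2-TZVP: this step's barrier moves by -6.2 kcal/mol between the two. The class's own record, 203 steps computed alike: a median move of -8.0 kcal/mol, eight of ten from -9.1 kcal/mol to -7.2 kcal/mol: this step lies over the upper end of that span. In eight of ten or more of these steps the class's median, added to the barrier at B3LYP-D3(BJ)/def2-SVP, gave the barrier at ωB97M-V/def2-TZVP to within 1.1 kcal/mol: on a next step of the class computed alike allow for that much. Held against this step: the sum, 24.9 kcal/mol, lies 1.8 kcal/mol from the barrier at ωB97M-V/def2-TZVP, 26.7 kcal/mol: outside the allowance.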